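Which bonds have to be made and broken in `N#C[C@@H:3]1[C:4](=O)[CH:1]=[C:8]1OC(F)(F)F>>N#C/[CH:3]=[C:8](/OC(F)(F)F)[CH:1]=[C:4]=O`? One bond breaks, C4-C3, and no two atoms that stand apart on the left are joined on the right. The step drawn here, read from left to right, is an electrocyclic ring opening of a cyclobutenone to a vinylketene. What do you have on the left? The reactant is a four-membered carbon ring that carries a ketone and a double bond. Walk round it: C3 is joined to C4, C4 to C1, C1 to C8, and C8 back to C3. C4 is the ketone carbon, and C1 and C8 share the double bond. C1 carries one hydrogen, and C8 carries a trifluoromethoxy group through its oxygen. C3 carries one hydrogen and the cyano group, and it is a stereocentre as drawn. And on the right? The product is an open chain, with C3, C8, C1 and C4 in a row and the ketene oxygen at the end on C4. What becomes of the remaining bonds of the chain? C8-C3 rises to a double bond, C1-C8 drops to a single bond, and C4-C1 rises to a double bond. C4 now has two double bonds, one to C1 and one to its oxygen. On the right, C3 is no stereocentre. One set of geometries, optimised at B3LYP-D3(BJ)/def2-SVP, serves both levels; each reaction energy is taken between the reactant and the product, each at its lowest located minimum; electronic energies in the gas phase are used throughout. For this step the calculation gives a reaction energy of -9.4 kcal/mol at M06-2X/def2-TZVP and of -6.7 kcal/mol at ωB97M-V/def2-TZVP; that is a shift of +2.7 kcal/mol. For this class (919 counted steps), the median shift is +2.5 kcal/mol, with eight of ten between +2.0 kcal/mol and +3.1 kcal/mol; among those counted, this step lies inside that span. For a further step of this class, its reaction energy at M06-2X/def2-TZVP plus 2.5 kcal/mol stands for the one at ωB97M-V/def2-TZVP, with a margin of 0.6 kcal/mol, that span's farthest reach from its median; that margin is on the change of level alone. Worked on this step, -9.4 kcal/mol plus 2.5 kcal/mol makes -6.9 kcal/mol; the calculation at ωB97M-V/def2-TZVP has -6.7 kcal/mol; the two values lie 0.2 kcal/mol apart, inside the margin.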